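`O=[C:7]1[O:2][C@@H:6]2[CH:9]=[CH:1][C@@:5]1(F)[CH:3]=[CH:11]2>>O=[C:7]=[O:2].F[c:5]1[cH:1][cH:9][cH:6][cH:11][cH:3]1`

`O=[C:7]1[O:2][C@@H:6]2[CH:9]=[CH:1][C@@:5]1(F)[CH:3]=[C:11]2C1CC1>>O=[C:7]=[O:2].F[c:5]1[cH:1][cH:9][cH:6][c:11](C2CC2)[cH:3]1`

The pair shown is made of two reactions of a single class: from left to right as drawn, a retro-Diels-Alder loss of carbon dioxide from the bicyclic adduct of a 2-pyrone and an alkyne each time.

The hydrogen member and the cyclopropyl member share one left-hand skeleton: bridgehead carbons C5 and C6 are linked by three bridges, the lactone bridge O2-C7 and the two alkene bridges C1-C9 and C3-C11, and C5 carries the fluorine. Each right-hand side holds two molecules, carbon dioxide and a fluorinated benzene ring. Two bonds break in both reactions, C5-C7 and C6-O2, and no bond forms between atoms that are unconnected on the left. In carbon dioxide, O2-C7 rises to a double bond. C5-C1, C5-C3, C9-C6 and C6-C11, single on the left, gain double-bond character in the benzene ring, and C1-C9 and C3-C11, double on the left, become bonds of that ring. The one change of group is on C11: the hydrogen member has a hydrogen there, the cyclopropyl member a cyclopropyl group. On the left, the group sits on an atom of the changing ring bonds C6-C11 and C3-C11, next to C6, where C6-O2 breaks. On the right, C11 keeps C6 on one side and C3 on the other, and C3 separates it from the fluorine-bearing C5.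

Lower means further towards the negative; at 1.0 kcal/mol or less apart, two reaction energies are too close to call; a reaction energy is, for both members, the difference between the separate, relaxed molecules of the two sides, left-hand side subtracted from right-hand side; reactants and products keep the structures optimised at B3LYP-D3(BJ)/def2-SVP, where their harmonic frequencies are computed as well; neither the level nor the medium changes: each number is a reaction energy at B3LYP-D3(BJ)/def2-SVP in the gas phase; in the free energies the temperature is 298.15 K and each molecule is an ideal gas at 1 atm; two product molecules have more free motion than the one reactant had, and only the free energy counts that gain of entropy.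

The hydrogen member's reaction energy in electronic energy amounts to -53.5 kcal/mol, the cyclopropyl member's to -50.9 kcal/mol; the difference comes to 2.6 kcal/mol, and the lower value belongs to the hydrogen member.

For the reaction energy in free energy the calculation returns -66.2 kcal/mol for the hydrogen member and -64.4 kcal/mol for the cyclopropyl member: the hydrogen member is lower in reaction energy by 1.8 kcal/mol.

Run the cyclopropyl member's reaction forwards and the hydrogen member's backwards, on paper: the energy of that exchange is the cyclopropyl member's reaction energy less the hydrogen member's.

On going from electronic energy to free energy the reaction energy of the hydrogen member shifts by -12.7 kcal/mol, the one of the cyclopropyl member by -13.5 kcal/mol; that takes the difference from +2.6 kcal/mol to +1.8 kcal/mol: a change of 0.8 kcal/mol.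

For this class the count runs over 326 pairs, which draw on 245 reactions: signs aside, the median is 13.4 kcal/mol for a reaction energy's shift and 0.4 kcal/mol for a difference's change, and 0.8 kcal/mol bounds the change in eight pairs out of ten; ranking is possible in electronic energy for 247 pairs: in free energy the ranking comes out the same in 213, opposite in none, too close to call in 34; this pair was itself counted.

In the case of one more pair from this class, the difference in free energy can be put equal to the one in electronic energy, a rule that is off by 0.8 kcal/mol or less eight times out of ten; of the 247 ranked pairs the ranking survives in 213; the 0.4 kcal/mol of a difference compares with 13.4 kcal/mol for a reaction energy on its own: at least double; what is measured is the change of the kind of energy, not the error of the harmonic treatment.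

The rule, applied to this pair, misses by 0.8 kcal/mol, within the 0.8 kcal/mol allowed; the ranking is the same both times: the hydrogen member lies lower in electronic energy and in free energy.

How often such an estimate holds was counted on some computed cases of the class; for further cases it may hold less often.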